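`O=[c:7]1[o:5][c:2](-c2ccccc2)[n:3][n:4]1-c1cc(F)cc(F)c1`

Notes to self: read the drawing properly before anything else. The reactant is a five-membered ring with two nitrogens next to each other. C2 carries the phenyl group. N4 carries the difluorophenyl group, with both fluorines on that aryl ring. C7 carries the exocyclic carbonyl oxygen and sits between O5 and N4. O5 links C2 to C7. N3 carries no group at all and sits between C2 and N4.

The step as drawn: `O=[c:7]1[o:5][c:2](-c2ccccc2)[n:3][n:4]1-c1cc(F)cc(F)c1>>O=[C:7]=[O:5].Fc1cc(F)cc([N-:4][N+:3]#[C:2]c2ccccc2)c1`.

As drawn, from left to right, this step is a loss of carbon dioxide from a 1,3,4-oxadiazol-2(3H)-one to a nitrile imine.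

Now read the two sides against each other. C2-O5 and N4-C7 break, both of them ring bonds. The two are separate bonds with no atom in common, so the ring comes apart into two fragments, one of two ring atoms and one of three. C7 and O5 leave with the carbonyl oxygen as `O=[C:7]=[O:5]`, and in that molecule C7-O5 rises to a double bond. C2, N3 and N4 stay on as `Fc1cc(F)cc([N-:4][N+:3]#[C:2]c2ccccc2)c1`, which keeps the phenyl group on C2 and the difluorophenyl group on N4, and in which C2-N3 rises to a triple bond, with a formal plus on N3 and a formal minus on N4. No new bond appears between atoms that were apart.

Conventions for everything below: barriers are counted from the minimum at the reactant end of the path; unless something else is named they are given in electronic energy, in the gas phase, at B3LYP-D3(BJ)/def2-SVP. Also, the charges are IAO charges and the bond orders are of Wiberg's kind, in the IAO basis.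

Take C2-O5 and N4-C7 on the path from the reactant end: 3% into the stretch of the path in which the bonds change, the electronic energy at B3LYP-D3(BJ)/def2-SVP in the gas phase stands at 13.5 kcal/mol above the minimum at the reactant end of the path; C2-O5 is 1.52 Å long (bond order 0.94), N4-C7 is 1.42 Å long (1.06).

Do these two bonds change together or one after the other? Along the path C2-O5 changes before N4-C7.

Where along the stretch does each one reach its midpoint? C2-O5 is half changed at 30% of the stretch of the path in which the bonds change, and N4-C7 is half changed at 51% of that stretch.

Where does the transition state lie? The transition state comes at 55% of that stretch.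

Which of C2-O5 and N4-C7 is further along at that point? C2-O5 is further along than N4-C7 at the transition state. Judged by how far the bond changes have come, the transition state is late.

How high is the transition state? The calculation gives a 53.0 kcal/mol barrier in electronic energy above the minimum at the reactant end of the path at B3LYP-D3(BJ)/def2-SVP in the gas phase. Beside it stands a 59.6 kcal/mol barrier in electronic energy above the minimum at the reactant end of the path at ωB97M-V/def2-TZVP//B3LYP-D3(BJ)/def2-SVP in the gas phase.

Then look at C2-O5 and N4-C7 once more: 74% into the stretch of the path in which the bonds change, the electronic energy at B3LYP-D3(BJ)/def2-SVP in the gas phase stands at 49.9 kcal/mol above the minimum at the reactant end of the path; C2-O5 is 2.49 Å long (bond order 0.05), N4-C7 is 2.00 Å long (0.28).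

At 74% of that stretch the path is not yet at its end: the energy there lies 14.3 kcal/mol above the minimum at the product end of the path. The reaction has a 35.6 kcal/mol reaction energy in electronic energy between the minima at the two ends of the path at B3LYP-D3(BJ)/def2-SVP in the gas phase.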